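A: How high is the barrier for this step?

B: Start from the drawing. `[Pd+:6]([c:2]1nc2c(nc1NCc1ccccc1)nc(N1CCNCC1)nc2N(C)C)(<-[OH:5][B-:4](O)(O)[c:3]1ccc(F)cc1)<-[P:1](C)(C)c1ccccc1>>[Pd:6](<-[OH:5][B:4](O)O)(<-[P:1](c1ccccc1)(C)C)([c:2]1nc2c(nc(N3CCNCC3)nc2nc1NCc1ccccc1)N(C)C)[c:3]1ccc(cc1)F`

A: What sits on the metal?

B: Pd6 is cationic and holds a fused heteroaryl through C2, a ring system that carries benzylamino, dimethylamino and piperazinyl groups. Pd6 carries dimethylphenylphosphine through P1.

A: And on boron?

B: B4 is anionic and carries hydroxyl groups, the para-fluorophenyl ring through C3, and O5, which also sits on Pd6. The drawing leaves it out, but C3 bridges B4 and Pd6 from the start. As drawn, the step is a transmetalation from boron to palladium. The bond Pd6-C3 is completed, and C3-B4 is lost. This is a single step of the cycle, from a complex taken as formed.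

A: Where do the numbers come from?

B: The neural network potential OrbMol v2 gave both energies and geometries.

A: The forecaster, shown only the drawing, reasoned that the charges on palladium and boron paired up inside one neutral complex, held together by O5. C3 already leaned on the vacant site of Pd6 opposite the phosphine, so much of the organisational cost seemed paid, and only a ring shift through Pd6, O5, B4 and C3 remained. The electron-rich boronate carbon was to slide onto the electrophilic metal while B4 flattened towards a neutral boric acid, and although the para fluorine and the electron-rich heteroaryl each took a little from that drive, a modest barrier seemed likely. The step looked clearly downhill, with a strong palladium-aryl bond replacing a carbon-boron bond and the charge separation removed, though both aryl groups ended cis and the boric acid held on only weakly through O5. The forecaster placed the saddle somewhat early, given that downhill drive and the contact already present, with C3 bridging B4 and Pd6.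

B: Gas-phase electronic energy is meant, measured from the starting form, save where noted. The computation yields a barrier of 11.1 kcal/mol in electronic energy. One starting conformer underlies the barrier. Alongside it stands a free energy barrier of 10.5 kcal/mol at 298 K (Grimme's treatment of low modes). The guess for the barrier in electronic energy, 10.0 kcal/mol, lay 1.1 kcal/mol too low.

A: What was the model trained on?

B: The potential mimics ωB97M-V with def2-TZVPD.

A: Where does the step end?

B: The step ends 8.6 kcal/mol below its start in electronic energy. In free energy at 298 K the end lies at -9.2 kcal/mol against the start. The profile carries 19.7 kcal/mol in electronic energy for the reverse step. For end minus start in electronic energy the guess stood at -18.0 kcal/mol, 9.4 kcal/mol too low.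

A: What does the saddle look like?

B: At the saddle point C3 stands opposite P1, and O5 opposite C2. Pd6-O5 is 2.13 Å in the first minimum and 2.16 Å at the saddle. B4-O5 runs from 1.56 Å in the first minimum to 1.49 Å in the transition state and to 1.40 Å in the second minimum. Pd6-P1 comes to 2.29 Å at the saddle, against 2.23 Å in the first minimum and 2.34 Å in the second minimum. In the first minimum Pd6-C3 is 2.33 Å, at the transition state 2.14 Å, in the second minimum 2.06 Å. The forecast of 2.28 Å for the forming bond at the transition state came out 0.14 Å too long. C3-B4 is 1.65 Å in the first minimum and 2.00 Å at the saddle. On the breaking bond at the transition state the forecaster named 1.85 Å, which is 0.15 Å too short.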